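Read as drawn, with the reacting atoms labelled, the step is `Fc1ccc([C:2]#[N+:1][O-:8])cc1.C[C:7]#[C:6]CO>>C[c:7]1[o:8][n:1][c:2](-c2ccc(F)cc2)[c:6]1CO`. The step drawn here, read from left to right, is a 1,3-dipolar cycloaddition of a nitrile oxide to an alkyne. The carbon end of the nitrile oxide, C2, bears a para-fluorophenyl group, and the chain runs from C2 through N1 to O8, with a formal positive charge on N1 and a formal negative charge on O8. The fluorine stands on the benzene ring para to the carbon joined to C2, and no bond to it changes. The second molecule is an internal alkyne: C7 bears a methyl group, C6 bears a hydroxymethyl group, and neither alkyne carbon carries a hydrogen. The hydroxyl group stands on the methylene carbon next to C6, and no bond of it changes either. Two bonds form, each joining one end of the nitrile oxide to one end of the alkyne. C2-C6 is a new carbon-carbon bond between the carbon bearing the aryl group and the carbon bearing the hydroxymethyl group. O8-C7 is a new carbon-oxygen bond between the negatively charged oxygen and the carbon bearing the methyl group. The opposite pairing, C2 with C7 and O8 with C6, leads to a different regioisomer and is not the step treated here. C2-N1 and C6-C7 are each drawn as triple bonds in the reactants. The product is a neutral five-membered isoxazole ring of O8, N1, C2, C6 and C7, with N1 and O8 still bonded to each other and with no formal charges. Both barriers are electronic energies in the gas phase, counted from the separated molecules, on geometries from B3LYP-D3(BJ)/def2-SVP. Between M06-2X/def2-TZVP and ωB97M-V/def2-TZVP this step's barrier moves by -3.6 kcal/mol: from 18.4 kcal/mol to 14.8 kcal/mol. Over 107 steps of the class, computed alike, that change has a median of -2.9 kcal/mol; its middle eight tenths run from -3.8 kcal/mol to -1.5 kcal/mol: this step lies inside that span. The barrier at M06-2X/def2-TZVP with the class's median added came within 1.4 kcal/mol of the barrier at ωB97M-V/def2-TZVP in eight of ten or more of these steps: allow for as much on a next step of the class. This step's own sum, 15.5 kcal/mol, misses its barrier at ωB97M-V/def2-TZVP by 0.7 kcal/mol: within the allowance.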